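The bonds that have to be made in `Fc1ccc([C:1]#[N+:4][CH2-:7])cc1.C[C:2](C(F)(F)F)=[O:3]>>C[C@@:2]1(C(F)(F)F)[C:1](c2ccc(F)cc2)=[N:4][CH2:7][O:3]1` are C1-C2 and C7-O3. The step drawn here, read from left to right, is a 1,3-dipolar cycloaddition of a nitrile ylide to a carbonyl group. On the left stands the nitrile ylide `[CH2-:7][N+:4]#[C:1]c1ccc(F)cc1`. Its carbon C1 carries a phenyl ring with a fluorine para to the point of attachment and is triple-bonded to N4, which bears the formal positive charge. N4 is joined in turn to C7, a methylene end with the formal negative charge. Its partner is the ketone `C[C:2](=[O:3])C(F)(F)F`, whose carbonyl carbon C2 bears a methyl group and a trifluoromethyl group and is double-bonded to O3. On the right stands a single neutral molecule, `C[C@:2]1(C(F)(F)F)[O:3][CH2:7][N:4]=[C:1]1c1ccc(F)cc1`. The new bond C1-C2 joins the aryl-bearing end of the ylide to the carbonyl carbon, and the new bond C7-O3 joins the methylene end to the carbonyl oxygen. A five-membered ring closes, made up of C1, C2, O3, C7 and N4: three carbons, one oxygen and one nitrogen. No link between two atoms is gone on the product side. C2-O3 drops to a single bond, and the triple bond at C1 is drawn as a double bond to N4. The formal charges of the ylide are absent from the product. C2 now holds four different substituents, the methyl group, the trifluoromethyl group, C1 and O3, and the product is drawn as one configuration at that centre. Both levels are run on one set of geometries, from B3LYP-D3(BJ)/def2-SVP; by reaction energy is meant the difference between the separate, relaxed molecules of the two sides; the energies are electronic, in the gas phase. At B3LYP/def2-SVP this step's reaction energy is -50.8 kcal/mol; at B3LYP-D3(BJ)/def2-SVP it is -59.2 kcal/mol: the reaction energy shifts by -8.4 kcal/mol. In this class, with 51 steps counted, the same change of level shifts the reaction energy by -7.0 kcal/mol in the median, by -8.4 kcal/mol to -4.8 kcal/mol in eight of ten; among those counted, this step lies at the lower end of that span. For a further step of this class, the estimate of the reaction energy at B3LYP-D3(BJ)/def2-SVP is the value at B3LYP/def2-SVP less 7.0 kcal/mol, give or take 2.2 kcal/mol, that span's farthest reach from its median; that margin is on the change of level alone. For this step the rule yields -50.8 kcal/mol less 7.0 kcal/mol, that is -57.8 kcal/mol; at B3LYP-D3(BJ)/def2-SVP the calculation gives -59.2 kcal/mol; the difference, 1.4 kcal/mol, is inside the margin.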